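On the board stands the methyl member, `CCC[C:7](=[C:8]=[O:2])[C:10](C)=[O:4].C[C:5]#[CH:1]>>CCC[c:7]1[c:8](=[O:2])[cH:1][c:5](C)[o:4][c:10]1C`. On the ketene, C7 bears a propyl chain, and C10 bears a methyl group and the ketone oxygen O4. On the alkyne, C1 bears a hydrogen and C5 bears the methyl group. The second member, with the alkyne `CO[C:5]#[CH:1]`, differs at one place: C5 bears a methoxy group. We see that this carbon gains a bond in the reaction: O4-C5 forms. At the other alkyne carbon, C8-C1 forms. The changed group sits directly on a reacting atom.

The forecaster pictured C8 as the electrophilic centre of a strongly electron-poor ketene. It reasoned that the reaction would want an electron-rich alkyne. It expected the methoxy group to push electron density onto C1 and to stabilise positive charge at C5. The forecaster judged that the methyl group would do the same only weakly. It concluded that the methoxy member should have the lower barrier, and it guessed a figure for the gap.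

Unless something else is named, an energy here is an electronic energy at ωB97M-V/def2-TZVP on geometries from B3LYP-D3(BJ)/def2-SVP in the gas phase, and a barrier is counted from the separated molecules. The blind forecast that the methoxy member would have the lower barrier holds: the barrier in electronic energy above the separated molecules at ωB97M-V/def2-TZVP//B3LYP-D3(BJ)/def2-SVP in the gas phase for the methyl member, 22.6 kcal/mol, is higher than that for the methoxy member, 13.4 kcal/mol. On the size of the difference, the blind forecast of 6.0 kcal/mol for the gap by which the methoxy member would lie below the other, both barriers taken in electronic energy above the separated molecules at ωB97M-V/def2-TZVP//B3LYP-D3(BJ)/def2-SVP in the gas phase, came out 3.2 kcal/mol too small. On the board, then, the barrier in electronic energy above the separated molecules at ωB97M-V/def2-TZVP//B3LYP-D3(BJ)/def2-SVP in the gas phase of the methoxy member lies 9.2 kcal/mol below that of the methyl member.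

Now we turn to the two transition states and take the bonds one at a time. Charges are IAO charges and bond orders are Wiberg bond orders in the IAO basis, at B3LYP-D3(BJ)/def2-SVP. The group sits on C5, and the bond we ask about is O4-C5, set beside C8-C1. At the transition state of the methyl member, O4-C5 is less advanced than C8-C1. Turning to the second member, C8-C1 is further along than O4-C5 at the transition state of the methoxy member.

How evenly do the two forming bonds change? The synchronicity at the transition state of the methyl member, 0.47, is larger than that at the transition state of the methoxy member, 0.18. How far have they come? The mean share of their change in bond order that the two forming bonds have made at the transition state of the methoxy member, 15%, is smaller than that at the transition state of the methyl member, 23%, and the transition state is early in both members. Where does the step end, with the ring closed? The reaction energy in electronic energy between the separate, relaxed molecules of the two sides at ωB97M-V/def2-TZVP//B3LYP-D3(BJ)/def2-SVP in the gas phase for the methoxy member, -72.9 kcal/mol, is lower than that for the methyl member, -59.6 kcal/mol.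

Back at the transition states, we read the charges on the four atoms of the two forming bonds. On the ketene side, the charge on O4 at the transition state of the methoxy member, -0.50 e, is more negative than that at the transition state of the methyl member, -0.47 e, and the charge on C8 at the transition state of the methyl member, 0.42 e, and that at the transition state of the methoxy member, 0.42 e, are about the same. At the carbon that carries the group, the charge on C5 at the transition state of the methoxy member, 0.27 e, is more positive than that at the transition state of the methyl member, 0.14 e. At the terminal alkyne carbon, the charge on C1 at the transition state of the methyl member, -0.26 e, is more positive than that at the transition state of the methoxy member, -0.32 e.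

Does the barrier go along with the charge on C1 at the transition state?

In this pair the lower barrier in electronic energy above the separated molecules at ωB97M-V/def2-TZVP//B3LYP-D3(BJ)/def2-SVP in the gas phase goes with the more negative charge on C1 at the transition state.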